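The forecaster had the drawn reaction in front of it, `CC/[N:4]=[CH:8]/[CH:1]=[CH:5]\[O:9][Si:6](C)(C)C>>CC[N:4](/[CH:8]=[CH:1]\[CH:5]=[O:9])[Si:6](C)(C)C`, and the list of bonds that change. It had no energy, length or charge from the calculation, and it saw only what anybody can read off the paper.

What can be read is plain enough. Silicon, with its three methyl groups, sits on O9, and O9 is joined to C5. C5 is double-bonded to C1, C1 is single-bonded to C8, C8 is double-bonded to N4, and N4 also carries an ethyl group. In the product silicon sits on N4, and O9 has become a carbonyl oxygen at the end of the chain. N4-Si6 forms and O9-Si6 breaks. C8-C1 and C5-O9 each rise to a double bond, while N4-C8 and C1-C5 each drop to a single bond.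

The step drawn here, read from left to right, is a 1,5-shift of a silyl group from oxygen to nitrogen.

The forecaster pictured silicon bridging O9 and N4 through a cyclic arrangement. It expected silicon to widen its coordination and hold both atoms at once. The forecaster reasoned that the chain should come ready placed and that the nitrogen with its ethyl group should attack readily. The forecaster argued that the oxygen-silicon bond would have to be weakened substantially. The forecaster guessed a barrier from the weighing of those points. The forecaster judged that trading the oxygen-silicon bond for a weaker nitrogen-silicon bond would leave the product somewhat uphill. The forecaster concluded that the transition state should then lean to the product side and be late. It pictured the forming nitrogen-silicon bond as already fairly short and the oxygen-silicon bond as markedly stretched. It expected the two distances to be similar, with the breaking bond the longer.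

Reading this as a synthetic chemist, I want to know how high the climb is, then where silicon stands at the top of it. For the height of the climb, what follows is free energy (low modes after Grimme, 1 M) at ωB97M-V/def2-TZVP on geometries from B3LYP-D3(BJ)/def2-SVP in the gas phase wherever nothing else is named, with each barrier counted from the minimum at the reactant end of the path. On the geometries optimised at B3LYP-D3(BJ)/def2-SVP, the saddle point's and those of the minima on both sides, the barrier in free energy (low modes after Grimme, 1 M) above the minimum at the reactant end of the path in the gas phase comes to 11.7 kcal/mol at B3LYP-D3(BJ)/def2-SVP, 11.9 kcal/mol at B3LYP-D3(BJ)/6-31G(d), 12.0 kcal/mol at M06-2X/6-31G(d), 12.0 kcal/mol at ωB97X-D/def2-SVP and 12.5 kcal/mol at ωB97M-V/def2-TZVP. The blind forecast of 25.0 kcal/mol for the barrier in free energy (low modes after Grimme, 1 M) above the minimum at the reactant end of the path at ωB97M-V/def2-TZVP//B3LYP-D3(BJ)/def2-SVP in the gas phase came out 12.5 kcal/mol too high. The step as a whole comes with a reaction energy in free energy (low modes after Grimme, 1 M) between the minima at the two ends of the path at ωB97M-V/def2-TZVP//B3LYP-D3(BJ)/def2-SVP in the gas phase that comes to 3.7 kcal/mol.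

Now for silicon itself. The reactant has an O9-Si6 distance of 1.71 Å at the reactant end of the path. The optimised saddle point has an N4-Si6 distance of 2.00 Å at the transition state. The forecast of 2.00 Å for N4-Si6 came out exactly right, which counts as a hit. On the oxygen side the same structure has an O9-Si6 distance of 1.94 Å. The forecast of 2.06 Å for O9-Si6 came out 0.12 Å too long, which counts as a hit. The guess that the breaking bond would be the longer does not hold, though: O9-Si6 is shorter than N4-Si6 at the saddle point. Silicon then sits on N4 in the product, with an N4-Si6 distance of 1.83 Å at the product end of the path.

Distances alone leave open how far each bond has changed. The bond orders are of Wiberg's kind, in the IAO basis and the charges are IAO charges, at B3LYP-D3(BJ)/def2-SVP. Around silicon the structure shows N4-Si6 with a bond order of 0.52 at the transition state and O9-Si6 with a bond order of 0.43. Along the backbone it has C8-C1 with a bond order of 1.31 and C5-O9 with a bond order of 1.39. The other two backbone bonds come with N4-C8 with a bond order of 1.56 and C1-C5 with a bond order of 1.44.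

The atoms at the two ends of the move can be compared as well. The reactant has Si6 with a charge of 1.29 e at the reactant end of the path, O9 with a charge of -0.54 e and N4 with a charge of -0.30 e. The transition state has Si6 with a charge of 1.20 e at the transition state, O9 with a charge of -0.47 e and N4 with a charge of -0.29 e.

That leaves the position of the saddle point along the path. N4-Si6 stands at 68% of its change in bond order, while O9-Si6 stands at 42% of its change in bond order. N4-Si6 is further along than O9-Si6 at the transition state. On average the two forming and breaking bonds stand at 55% of their change in bond order at the transition state. The blind forecast that the transition state would be late does not hold: the saddle point is central.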